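What happens to the barrier of this ketene and alkyne step, and what can I take from it to a further step of the same class?

Start with the groups on the reacting atoms, as drawn in `CC[C:6](CC)=[C:8]=O.FC(F)(F)[C:7]#[CH:1]>>CC[C:6]1(CC)[C:8](=O)[C:7](C(F)(F)F)=[CH:1]1`.

As drawn, from left to right, this step is a [2+2] cycloaddition of a ketene with an alkyne to a cyclobutenone.

Take the ketene on the left. C6 carries two ethyl groups and is double-bonded to C8, and C8 carries the oxygen, also by a double bond. Now the alkyne on the right, a terminal one: C1 carries a hydrogen, C7 carries the trifluoromethyl group, and a triple bond joins the two.

Next, the bonds. Two bonds form. C6-C1 joins the carbon with the ethyl groups to the alkyne carbon with the hydrogen, and C8-C7 joins the carbonyl carbon to the alkyne carbon with the trifluoromethyl group. C6-C8, double in the ketene, drops to a single bond. C7-C1, triple in the alkyne, drops to a double bond. The product has a ring of four carbons, running C6, C8, C7, C1, and the trifluoromethyl group sits on the ring's double bond, next to the carbonyl carbon C8.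

Barriers are heights above the separated molecules; the geometries are those optimised in the gas phase, and a solvent model enters by single-point energies on them; the barriers told here are electronic energies, all at B3LYP-D3(BJ)/def2-SVP. For this step the calculation gives a barrier of 23.3 kcal/mol in the gas phase and of 22.4 kcal/mol in a conductor-like polarizable continuum model of toluene: a change of -0.9 kcal/mol. In the class as counted, 102 steps, the median of the shifts is -0.9 kcal/mol, and -1.5 kcal/mol to -0.2 kcal/mol is the span of eight in ten; this step belongs to those counted and lies within that span. For a further step that belongs to this class, the barrier in the conductor-like model of toluene is estimated as the one in the gas phase less 0.9 kcal/mol, plus or minus 0.7 kcal/mol, the farthest that the span runs from its median; the margin tells how well the one medium's barrier can stand in for the other's, nothing on the continuum model's accuracy; more than half of the median shift is margin here (0.7 kcal/mol of 0.9 kcal/mol): the direction carries to a further step, the size much less so. For the step at hand, 23.3 kcal/mol less 0.9 kcal/mol gives 22.4 kcal/mol, the very value computed in the conductor-like model of toluene, to the tenth; the barrier in the gas phase, left as it is, lies 0.9 kcal/mol from the value computed in the conductor-like model of toluene. B3LYP-D3(BJ)/def2-SVP puts this step's gas-phase barrier too low: on the same geometries ωB97M-V/def2-TZVP gives 32.0 kcal/mol.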